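When this azide adds to this alkene, which carbon ends up on which nitrogen, and how high is the barrier each way?

Let us start with what the two paths have in common. Both begin from the same pair of molecules: the azide `COC[N:6]=[N+:1]=[N-:2]` and the alkene `COC(=O)O[CH:8]=[C:5](C)C`. Read the labels along the azide: N6 carries the methoxymethyl group, N1 stands in the middle of the chain, and N2 is the terminal nitrogen. Now the alkene: C8 carries one hydrogen and the oxygen of the carbonate group, while C5 carries the two methyl groups. On both paths two new bonds form, and C5-C8 and N1-N6 each drop to a single bond. Each product, as drawn, is a ring of five atoms: the three nitrogens and the two alkene carbons.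

The paths part at one question: which nitrogen goes to which carbon? On the methyl-bearing carbon at substituted nitrogen path, `COC[N:6]=[N+:1]=[N-:2].COC(=O)O[CH:8]=[C:5](C)C>>COC[N:6]1[N:1]=[N:2][C@H:8](OC(=O)OC)[C:5]1(C)C`, N6-C5 and N2-C8 form. On the methyl-bearing carbon at terminal nitrogen path, `COC[N:6]=[N+:1]=[N-:2].COC(=O)O[CH:8]=[C:5](C)C>>COC[N:6]1[N:1]=[N:2][C:5](C)(C)[C@@H:8]1OC(=O)OC`, N6-C8 and N2-C5 form. One product has the carbon with the two methyl groups bonded to N6; the other has it bonded to N2.

That leaves three things open. How far have the new bonds come at each transition state? How high is each barrier? And how do the two products compare?

For the bond changes and charges, charges are IAO charges and bond orders are Wiberg bond orders in the IAO basis, at B3LYP-D3(BJ)/def2-SVP. Take the path that joins N6 to C5. N6-C5 has made 31% of its change in bond order at the transition state of the methyl-bearing carbon at substituted nitrogen path, and N2-C8 has made 37% of its change in bond order. The alkene carbons there carry 0.06 e on C5 and 0.02 e on C8.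

Now the path that joins N6 to C8. N6-C8 has made 30% of its change in bond order at the transition state of the methyl-bearing carbon at terminal nitrogen path, and N2-C5 has made 39% of its change in bond order. The alkene carbons here carry 0.07 e on C8 and 0.01 e on C5.

What about the two nitrogens that bond to these carbons? The two paths are about the same in the charge on N6 and the charge on N2, all at the transition state. And where do these saddle points stand between reactants and products? The transition state is early in both paths.

Now for the heights. The setting, unless another is named: electronic energy, ωB97M-V/def2-TZVP//B3LYP-D3(BJ)/def2-SVP, the gas phase, with a barrier measured from the separated molecules. Set side by side, going from the methyl-bearing carbon at terminal nitrogen path to the methyl-bearing carbon at substituted nitrogen path raises the barrier in electronic energy above the separated molecules at ωB97M-V/def2-TZVP//B3LYP-D3(BJ)/def2-SVP in the gas phase by 5.1 kcal/mol, from 19.7 kcal/mol to 24.8 kcal/mol. The methyl-bearing carbon at terminal nitrogen path is favoured over the methyl-bearing carbon at substituted nitrogen path, of the paths computed.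

What of the two rings drawn at the start? The reaction energy in electronic energy between the separate, relaxed molecules of the two sides at ωB97M-V/def2-TZVP//B3LYP-D3(BJ)/def2-SVP in the gas phase on the methyl-bearing carbon at substituted nitrogen path, -32.9 kcal/mol, is higher than that on the methyl-bearing carbon at terminal nitrogen path, -39.3 kcal/mol.

And how do the two barriers stand with the method used for the geometries? The barrier in electronic energy above the separated molecules at B3LYP-D3(BJ)/def2-SVP in the gas phase on the methyl-bearing carbon at substituted nitrogen path, 17.2 kcal/mol, is higher than that on the methyl-bearing carbon at terminal nitrogen path, 12.5 kcal/mol.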